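Start with the groups, read off the drawing: `FC(F)(F)c1ccc([N:5]=[N+:7]=[N-:1])cc1.C[C:3]#[C:8]Br>>C[c:3]1[n:5](-c2ccc(C(F)(F)F)cc2)[n:7][n:1][c:8]1Br`. N5 is the azide nitrogen that carries the aryl ring, and that ring holds the trifluoromethyl group para to N5. N7 is the central nitrogen of the chain, bonded to N5 and N1. N1 is the terminal nitrogen and has no substituent at all. On the other partner, C3 carries the methyl group and C8 carries the bromine, and the two carbons are joined by the triple bond. So each alkyne carbon has exactly one substituent, and each end of the azide chain can take a new bond.

As drawn, the chain is two double bonds in a row, N5 to N7 and N7 to N1, with a formal plus on N7 and a formal minus on N1. The product carries no formal charges. The product as drawn has a five-membered ring of three nitrogens in a row and two carbons.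

Now the connections. N5-C3 forms, which puts the methyl-bearing carbon on the aryl-bearing nitrogen. N1-C8 forms, which puts the bromine-bearing carbon on the terminal nitrogen. Going round the product: C3, N5, N7, N1, C8, and back to C3. The methyl group and the aryl ring therefore end up on neighbouring ring atoms. Nothing leaves: every atom of both partners is in the product, and no bond breaks as drawn. The aryl ring and the trifluoromethyl group have no labelled atoms.

How high is the saddle point on the way from the two partners to this product?

Each number in a solvent rests on single points at the gas-phase geometries, in electronic energy at B3LYP-D3(BJ)/def2-SVP, and is set against the gas phase; the barrier is counted from the complex of the two partners; up to 0.5 kcal/mol counts as about the same. The calculation finds a barrier of 23.9 kcal/mol in the gas phase. Acetonitrile raises the barrier by 0.1 kcal/mol in the conductor-like model and lowers it by 1.3 kcal/mol in SMD: the first counts as about the same as in the gas phase. The aryl ring stays attached to N5 on both sides of the step. Toluene raises the barrier by 0.1 kcal/mol in the conductor-like model and lowers it by 1.7 kcal/mol in SMD: the first counts as about the same as in the gas phase. The bromine stays on C8 on both sides of the step. Between the two solvents in the conductor-like model the barrier differs by 0.0 kcal/mol, which counts as about the same. The methyl group stays on C3 on both sides of the step. By charge is meant the IAO charge. The labelled atoms are N5, N7 and N1 of the azide chain and C3 and C8 of the alkyne: N5-C3 and N1-C8 form, and the bond orders of N7-N1 and C3-C8 go down. Signs aside, the labelled atoms bear 0.27 e less charge at the transition state than at the reactant end of the path. Of every 100 steps computed alike whose labelled atoms bear over 0.10 e less charge, signs aside, at the transition state, acetonitrile in the conductor-like model lowers the barrier in 31, leaves it about the same in 36 and raises it in 33: this step is one of the 36 with about the same barrier; in SMD acetonitrile lowers this step's barrier.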